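Start with what you can read off the drawing, taking the 2-methoxyphenyl case as your example: `Br/[CH:1]=[CH:2]/[CH:7]=[CH2:8].COc1ccccc1[CH:9]=[O:4]>>COc1ccccc1[C@@H:9]1[CH2:8][CH:7]=[CH:2][C@@H:1](Br)[O:4]1`. What sits on the reacting atoms? Bromine sits on C1 at one end of the four-carbon chain, and C8 at the other end is a bare methylene. The aldehyde carbon C9 carries the aryl ring, and O4 carries nothing besides C9. Two bonds form, C8-C9 and C1-O4, and a six-membered ring closes. C7-C2 rises to a double bond, while C8-C7, C2-C1 and C9-O4 each drop to a single bond.

What differs between the two members? The aryl group on C9 is the one thing that varies, and C9 gains a bond in this step. Within that group the change stands ortho to the aldehyde: a methoxy group in the 2-methoxyphenyl member, `COc1ccccc1C=O`, and a chlorine in the 2-chlorophenyl member, `O=Cc1ccccc1Cl`.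

What would you expect from these structures alone? The forecaster reasoned that the diene would donate electron density into the empty orbital of the carbon-oxygen double bond. It reasoned that anything making C9 more electron-poor would lower the barrier. The chloro group was thought to withdraw electrons and leave C9 more electrophilic. It should also leave less conjugation to give up as C9 pyramidalizes. The methoxy group was thought to feed the carbonyl through the ring. That donation should raise the empty orbital at C9 and should stabilize the planar aldehyde. The forecaster concluded that the 2-chlorophenyl member would have the lower barrier by an electronic margin.

Unless the sentence names something else, read every energy as electronic energy at ωB97M-V/def2-TZVP on geometries from B3LYP-D3(BJ)/def2-SVP in the gas phase and every barrier as measured from the separated molecules. Concerning the direction, the blind forecast that the 2-chlorophenyl member would have the lower barrier holds: the barrier in electronic energy above the separated molecules at ωB97M-V/def2-TZVP//B3LYP-D3(BJ)/def2-SVP in the gas phase for the 2-chlorophenyl member, 24.7 kcal/mol, is lower than that for the 2-methoxyphenyl member, 26.0 kcal/mol. The blind forecast of 2.5 kcal/mol for the gap by which the 2-chlorophenyl member would lie below the other, both barriers taken in electronic energy above the separated molecules at ωB97M-V/def2-TZVP//B3LYP-D3(BJ)/def2-SVP in the gas phase, came out 1.2 kcal/mol too large, which counts as a hit. From one member to the other, the barrier in electronic energy above the separated molecules at ωB97M-V/def2-TZVP//B3LYP-D3(BJ)/def2-SVP in the gas phase of the 2-methoxyphenyl member lies 1.3 kcal/mol above that of the 2-chlorophenyl member.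

Now you look at the transition states, where the reacting atoms form a ring of six atoms in an exo arrangement. The bond orders are of Wiberg's kind, in the IAO basis and the charges are IAO charges, at B3LYP-D3(BJ)/def2-SVP. Which bonds do you ask about? The changed group hangs on C9. Start with C8-C9, then take C1-O4, then the charges on the atoms at the ends of those bonds. The two members are about the same in the C8-C9 distance, the C1-O4 distance, the charge on C8, the charge on C1, the charge on C9 and the charge on O4, all at the transition state. And where does each transition state stand on its path? The transition state is central in both members.

Where does the step end? The reaction energy in electronic energy between the separate, relaxed molecules of the two sides at ωB97M-V/def2-TZVP//B3LYP-D3(BJ)/def2-SVP in the gas phase for the 2-chlorophenyl member, -31.9 kcal/mol, and that for the 2-methoxyphenyl member, -30.9 kcal/mol, are about the same. Finally, turn to the method that supplied the geometries, where the barrier in electronic energy above the separated molecules at B3LYP-D3(BJ)/def2-SVP in the gas phase for the 2-chlorophenyl member, 20.0 kcal/mol, is lower than that for the 2-methoxyphenyl member, 21.6 kcal/mol.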